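`CC(=O)O[C@@H:1]1[CH:2]=[C:9](C(F)(F)F)[O:7]1`

One bond has to break, O7-C1, and the whole job is in `CC(=O)O[C@@H:1]1[CH:2]=[C:9](C(F)(F)F)[O:7]1>>CC(=O)O/[CH:1]=[CH:2]/[C:9](C(F)(F)F)=[O:7]`. No bond forms between atoms that start apart. O7-C9 rises to a double bond. C2-C1 rises to a double bond. C9-C2 drops to a single bond. Now I look at what carries what. The reactant is a four-membered ring with one oxygen in it. C1 carries the acetoxy group and C9 carries the trifluoromethyl group. Breaking O7-C1 leaves an open chain with a carbonyl at C9.

As drawn, from left to right, this step is a four-electron ring opening of a 2H-oxete.

I have four questions to settle, and I take them in order. How high is the saddle point? How far does that height move when I change the kind of energy? From which zero do I count it? Where does the step lead?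

Before any number I fix my terms: the level is ωB97M-V/def2-TZVP//B3LYP-D3(BJ)/def2-SVP in the gas phase and the energies are given in electronic energy, unless something else is named; a barrier is counted from the reactant at its lowest located minimum. The calculation has a 17.4 kcal/mol barrier in electronic energy above the reactant at its lowest located minimum at ωB97M-V/def2-TZVP//B3LYP-D3(BJ)/def2-SVP in the gas phase.

I go through the kinds of energy one at a time, and I commit to each before I move on. I write down a 16.0 kcal/mol barrier in electronic energy with zero-point energy above the reactant at its lowest located minimum at ωB97M-V/def2-TZVP//B3LYP-D3(BJ)/def2-SVP in the gas phase. I also want that correction by itself: going from electronic energy to electronic energy with zero-point energy at B3LYP-D3(BJ)/def2-SVP in the gas phase lowers the barrier, counted from the reactant at its lowest located minimum, by 1.4 kcal/mol.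

Next I note a 15.9 kcal/mol barrier in enthalpy above the reactant at its lowest located minimum at ωB97M-V/def2-TZVP//B3LYP-D3(BJ)/def2-SVP in the gas phase.

The harmonic treatment gives a 16.2 kcal/mol barrier in free energy (harmonic, 1 atm) above the reactant at its lowest located minimum at ωB97M-V/def2-TZVP//B3LYP-D3(BJ)/def2-SVP in the gas phase. The low modes are my next choice. Grimme's treatment gives a 16.1 kcal/mol barrier in free energy (low modes after Grimme, 1 atm) above the reactant at its lowest located minimum at ωB97M-V/def2-TZVP//B3LYP-D3(BJ)/def2-SVP in the gas phase.

One choice remains, the standard state. For a dissolved species, the standard state is the fixed reference concentration at which its free energy is quoted. I switch to it with the harmonic treatment and get a 16.2 kcal/mol barrier in free energy (harmonic, 1 M) above the reactant at its lowest located minimum at ωB97M-V/def2-TZVP//B3LYP-D3(BJ)/def2-SVP in the gas phase. With Grimme's treatment I get a 16.1 kcal/mol barrier in free energy (low modes after Grimme, 1 M) above the reactant at its lowest located minimum at ωB97M-V/def2-TZVP//B3LYP-D3(BJ)/def2-SVP in the gas phase.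

Now the zero. There is one molecule here, so I have no partners to separate and no complex to count from. The path still has a minimum of its own at its reactant end. Counting from there, I write down a 17.4 kcal/mol barrier in electronic energy above the minimum at the reactant end of the path at ωB97M-V/def2-TZVP//B3LYP-D3(BJ)/def2-SVP in the gas phase.

That leaves the last question, where the step leads.

The step has a -30.3 kcal/mol reaction energy in electronic energy between the minima at the two ends of the path at B3LYP-D3(BJ)/def2-SVP in the gas phase.

The step also has a -25.1 kcal/mol reaction energy in electronic energy between the minima at the two ends of the path at ωB97M-V/def2-TZVP//B3LYP-D3(BJ)/def2-SVP in the gas phase.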